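`CC(C)[CH2:6][C:7]1([N+:5](=[O:9])[O-:3])CCCC1`

Both paths start from one molecule, `CC(C)C[C:7]1([N+:5](=[O:9])[O-:3])CCC[CH2:2]1`. The molecule is built on a five-membered carbon ring. One ring atom, C7, bears a nitro group and an isobutyl chain. On both paths the C7-N5 bond breaks, a hydrogen moves onto the nitro oxygen O3, and the products are an alkene and nitrous acid.

Which hydrogen moves? Here the paths part. On path 2 it is H2, from the ring carbon C2 next to C7, as drawn in `CC(C)C[C:7]1([N+:5](=[O:9])[O-:3])CCC[CH2:2]1>>CC(C)C[C:7]1=[CH:2]CCC1.[N:5](=[O:9])[OH:3]`. H2-C2 breaks, H2-O3 forms, and C2-C7 rises to a double bond inside the ring. On path 1 it is H6, from C6, the chain carbon bonded to C7, as drawn in `CC(C)[CH2:6][C:7]1([N+:5](=[O:9])[O-:3])CCCC1>>CC(C)[CH:6]=[C:7]1CCCC1.[N:5](=[O:9])[OH:3]`. H6-C6 breaks, H6-O3 forms, and C6-C7 rises to a double bond with one end outside the ring.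

How far has each bond come at the transition state of path 2? Bond orders are Wiberg bond orders in the IAO basis, at B3LYP-D3(BJ)/def2-SVP. The saddle point of this path shows 1.29 Å for H2-O3 and 1.34 Å for H2-C2 and 2.33 Å for C7-N5 at the transition state of path 2. C7-N5 is further along than H2-O3 at the transition state of path 2, and at the transition state of path 2, H2-C2 is less advanced than C7-N5.

The same question goes to path 1, where the hydrogen comes from the chain. Its saddle point has 1.33 Å for H6-O3 and 1.30 Å for H6-C6 and 2.39 Å for C7-N5 at the transition state of path 1. At the transition state of path 1, C7-N5 is further along than H6-O3, and at the transition state of path 1, H6-C6 is less advanced than C7-N5.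

What do the two saddle points look like when set side by side? The two paths are about the same in the mean share of their change in bond order that the three forming and breaking bonds have made and the synchronicity, all at the transition state. The drawn difference between the paths remains the carbon that gives up its hydrogen.

How high does each path reach? Unless the sentence names something else, read every energy as electronic energy at ωB97M-V/def2-TZVP on geometries from B3LYP-D3(BJ)/def2-SVP in the gas phase and every barrier as measured from the reactant at its lowest located minimum. In the calculation, from path 2 to path 1 the barrier in electronic energy above the reactant at its lowest located minimum at ωB97M-V/def2-TZVP//B3LYP-D3(BJ)/def2-SVP in the gas phase goes up by 1.9 kcal/mol, from 42.6 kcal/mol to 44.5 kcal/mol. Path 2 is favoured over path 1, of the paths computed.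

The calculation that produced the geometries carries barriers of its own, and the barrier in electronic energy above the reactant at its lowest located minimum at B3LYP-D3(BJ)/def2-SVP in the gas phase on path 1, 41.3 kcal/mol, is higher than that on path 2, 40.1 kcal/mol.

Where does each path end once the products have separated? The two product sides differ in the alkene alone, `CC(C)CC1=CCCC1` on path 2 and `CC(C)C=C1CCCC1` on path 1, with nitrous acid on both. The reaction energy in electronic energy between the separate, relaxed molecules of the two sides at ωB97M-V/def2-TZVP//B3LYP-D3(BJ)/def2-SVP in the gas phase on path 2, 20.0 kcal/mol, is lower than that on path 1, 21.9 kcal/mol.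

That leaves the transition states themselves. The bond that breaks on both paths and carries the same label on both is C7-N5. In the optimised structures, C7-N5 at the transition state of path 2, 2.33 Å, is shorter than that bond at the transition state of path 1, 2.39 Å.

Does the barrier go along with this distance at the transition state?

In this pair the lower barrier in electronic energy above the reactant at its lowest located minimum at ωB97M-V/def2-TZVP//B3LYP-D3(BJ)/def2-SVP in the gas phase goes with the shorter C7-N5 distance at the transition state.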